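Two molecules meet: partner A is `C[Se:2]c1ccoc1`, which bears Se2, and partner B is `CC(C)[C:6](=[O:5])[O:1][OH:8]`, which bears O1, H8, O5, C6 and O8. I begin with their frontier orbitals. For the selenium compound I note the HOMO of partner A at -5.9 eV at B3LYP-D3(BJ)/def2-SVP and the LUMO of partner A at -0.1 eV at B3LYP-D3(BJ)/def2-SVP. For the peracid I note the HOMO of partner B at -7.8 eV at B3LYP-D3(BJ)/def2-SVP and the LUMO of partner B at -0.3 eV at B3LYP-D3(BJ)/def2-SVP. I pair them across the two molecules. The gap from the HOMO of partner B to the LUMO of partner A at B3LYP-D3(BJ)/def2-SVP, 7.6 eV, is larger than the gap from the HOMO of partner A to the LUMO of partner B at B3LYP-D3(BJ)/def2-SVP, 5.6 eV. Which way do electrons actually move? I leave that open for now.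

Here is the step as drawn: `C[Se:2]c1ccoc1.CC(C)[C:6](=[O:5])[O:1][OH:8]>>C[Se@@:2](c1ccoc1)=[O:8].CC(C)[C:6]([OH:5])=[O:1]`. As drawn, from left to right, this step is an oxidation of a selenide to the selenoxide by a peracid.

I read the structures. In partner A, Se2 carries a methyl group and a furan ring. In partner B, C6 carries an isopropyl group, a double bond to O5 and a single bond to O1. O1 is joined to O8, and O8 holds H8. Now the changes. Se2-O8 forms. O8-O1 breaks. O8-H8 breaks. H8-O5 forms. O1-C6 rises to a double bond. C6-O5 drops to a single bond.

That gives me questions. Does O8 reach Se2 while H8 still sits on O8? How far has each bond come at the saddle point? Does an intermediate appear on the way?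

I fix my terms: by bond order is meant the Wiberg bond order in the IAO basis, by charge the IAO charge, at B3LYP-D3(BJ)/def2-SVP. I take the geometry next. The saddle point has Se2-O8 at 2.29 Å and H8-O5 at 1.72 Å and O8-H8 at 1.00 Å and O8-O1 at 1.80 Å at the transition state. I check the progress of the oxygen bonds. O8-O1 stands at 44% of its change in bond order, and Se2-O8 stands at 35% of its change in bond order. Then I check the hydrogen. O8-H8 stands at 5% of its change in bond order, and H8-O5 stands at 11% of its change in bond order. Along the path O8-O1 changes before O8-H8. Along the path H8-O5 lags behind Se2-O8. The saddle point is early, and the path runs in one stage.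

What moves in the crossing itself? The saddle point carries a single imaginary frequency of 261i cm-1. Of the stretching of the four forming and breaking bonds in the imaginary mode, O8-O1 makes up 50%. Of the stretching of the four forming and breaking bonds in the imaginary mode, Se2-O8 makes up 48%.

Back to my open question on the electrons. Partner A has given up 0.41 e of charge at the transition state. On the selenium atom I compare a charge of 0.20 e on Se2 at the reactant end of the path with a charge of 0.50 e on Se2 at the transition state.

Now I need energies. The level is PBE0-D3(BJ)/def2-TZVP//B3LYP-D3(BJ)/def2-SVP in the gas phase, the energies are given in free energy (harmonic, 1 M) and a barrier is counted from the complex of the two partners, unless something else is named. How high is the pass? The calculation gives a barrier of 11.3 kcal/mol at PBE0-D3(BJ)/def2-TZVP//B3LYP-D3(BJ)/def2-SVP in the gas phase, in free energy (harmonic, 1 M), above the complex of the two partners. Where does the step end? I arrive at a reaction energy of -38.5 kcal/mol at PBE0-D3(BJ)/def2-TZVP//B3LYP-D3(BJ)/def2-SVP in the gas phase, in free energy (harmonic, 1 M), between the minima at the two ends of the path.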